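Which bonds have to be made and broken in `C[NH:5][NH:9][CH:2](O)[CH2:7]C>>C/[N:5]=[NH+:9]\[CH-:2]O.C[CH3:7]`, and how far does the barrier of this step depend on the method of calculation?

C7-H5 has to be made, and C2-C7 and N5-H5 have to be broken. A class here gathers steps in which the same bonds change; in this step a carbon-hydrogen bond forms, a carbon-carbon bond breaks, a hydrogen-nitrogen bond breaks and a nitrogen-nitrogen single bond becomes a double bond; its fellow members are steps that start from one molecule, from a public data set, recomputed here. For the class it counts which bonds change and which of them share an atom, nothing else in the molecule; no member has more than 10 non-hydrogen atoms.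

Take the reactant along its chain, with a pencil if that helps. It is one open-chain molecule with two nitrogens joined by a single bond. N5 carries a methyl group and the hydrogen H5. N9 carries one hydrogen and is bonded to C2. C2 carries a hydroxyl group, one hydrogen and the methylene carbon C7, and C7 ends in a methyl group. Two molecules come out of this one. H5 leaves N5 and ends on C7, an atom it is not bonded to in the reactant, and C7 is cut away from C2. One product is ethane, `C[CH3:7]`, with C7-H5 as its new bond. The other, `C/[N:5]=[NH+:9]\[CH-:2]O`, is new in its nitrogen-nitrogen double bond. It is drawn with a hydrogen and a positive formal charge on N9, and C2 bears a negative formal charge beside its hydrogen and hydroxyl group.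

Geometries from B3LYP-D3(BJ)/def2-SVP; on them electronic energies in the gas phase, barriers from the minimum at the reactant end of the path. From M06-2X/def2-TZVP to ωB97M-V/def2-TZVP this step's barrier goes from 71.0 kcal/mol to 70.8 kcal/mol: by -0.2 kcal/mol. The 57 steps of its class computed alike show 0.0 kcal/mol in the median for that change, eight of ten between -0.5 kcal/mol and +0.4 kcal/mol: this step lies inside that span. A small median move, 0.0 kcal/mol: the allowance is what to mind; take the barrier at M06-2X/def2-TZVP of a next step computed alike and add the median of its class; the barrier at ωB97M-V/def2-TZVP should lie within 0.5 kcal/mol of that: it held in eight of ten or more of these steps. Left as it stands, this step's 71.0 kcal/mol at M06-2X/def2-TZVP lies 0.2 kcal/mol from its barrier at ωB97M-V/def2-TZVP; the sum with the median, 71.0 kcal/mol, is 0.2 kcal/mol off, within the allowance. This step is one of the 57 steps counted.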